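Let us begin with what the forecaster could see and what it could not. In front of it stood the two structures, the bonds that change, the level, the medium and what was asked. Not one number of the calculation reached it. We draw the same thing on the board: `C[C@H:6]1[CH2:8][CH:4]=[N:9]1>>C/[CH:6]=[N:9]/[CH:4]=[CH2:8]`.

Read the left side with us. Four atoms make the ring: C6, C8, C4 and N9. C6 carries the methyl group and is joined to both C8 and N9. C8 is a methylene end between C6 and C4, and C4 is doubly bound to N9. On the right side the ring is gone, and an open chain runs from the methyl group through C6, N9 and C4 to C8. The hydrogens stay where they are: C8 keeps two, C4 and C6 keep one each, and N9 has none on either side. The step therefore only moves bonds among the four ring atoms. C8-C6 breaks, C8-C4 rises to a double bond, N9-C6 rises to a double bond, and C4-N9 drops to a single bond.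

As drawn, from left to right, this step is a four-electron ring opening of a 1-azetine.

The forecaster reasoned that nitrogen in the double bond should make the ring bonds somewhat weaker and more polar. That change should lower the barrier relative to the all-carbon ring. The methyl group on C6 was thought to help a little by stabilizing the partial radical or cationic character that should develop at that carbon. The forecaster concluded that the barrier should lie somewhat below the all-carbon case. The forecaster pictured C8 and C6 twisting in the same sense as the bond between them stretches. The forecaster expected that bond to be stretched beyond a normal single bond at the transition state and yet not broken, since the twist and the shift of the pi bond should happen together. The forecaster expected the conjugated open chain to lie considerably lower in energy than the ring. It concluded that the transition state should sit near the middle of the path.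

We now leave the forecast and turn to the calculation, taking geometry ahead of energy. The bond that must break is where we look next. The optimised structures have C8-C6 at 1.56 Å at the reactant end of the path and C8-C6 at 2.11 Å at the transition state. The forecast of 2.10 Å for C8-C6 was 0.01 Å too short, which counts as a hit.

We widen the view to all four changing bonds and ask how far each has come. By bond order is meant the Wiberg bond order in the IAO basis, by charge the IAO charge, at B3LYP-D3(BJ)/def2-SVP. The bond being broken carries a C8-C6 bond order of 0.58 at the transition state, and C8-C6 has covered 43% of the way to its product bond order. Around the rest of the ring we find a C8-C4 bond order of 1.34, an N9-C6 bond order of 1.31 and a C4-N9 bond order of 1.60. The blind forecast that the transition state would be central holds: this is a central transition state.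

Now we come to the energies, and we write the convention at the top of the board. Barriers are counted from the minimum at the reactant end of the path; unless something else is named they are given in electronic energy with zero-point energy, in the gas phase, at ωB97M-V/def2-TZVP//B3LYP-D3(BJ)/def2-SVP. We start from the two ends of the path and leave the height of the pass aside for a moment. The calculation sets down a -6.3 kcal/mol reaction energy in electronic energy with zero-point energy between the minima at the two ends of the path at ωB97M-V/def2-TZVP//B3LYP-D3(BJ)/def2-SVP in the gas phase.

What about the surroundings: does a continuum around the molecule move the barrier? Going from the gas phase to a conductor-like polarizable continuum model of toluene at B3LYP-D3(BJ)/def2-SVP, in electronic energy, moves the barrier, counted from the reactant at its lowest located minimum, by 0.1 kcal/mol, which counts as about the same. Next, going from the gas phase to the SMD (solvation model based on density) continuum model of toluene at B3LYP-D3(BJ)/def2-SVP, in electronic energy, moves the barrier, counted from the reactant at its lowest located minimum, by 0.9 kcal/mol, which counts as about the same. Then, going from the gas phase to a conductor-like polarizable continuum model of acetonitrile at B3LYP-D3(BJ)/def2-SVP, in electronic energy, moves the barrier, counted from the reactant at its lowest located minimum, by 0.2 kcal/mol, which counts as about the same. And going from the gas phase to the SMD (solvation model based on density) continuum model of acetonitrile at B3LYP-D3(BJ)/def2-SVP, in electronic energy, raises the barrier, counted from the reactant at its lowest located minimum, by 1.1 kcal/mol.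

That leaves the height of the pass itself, and we set the functionals down in a column, one under the other. In the calculation, keeping the structures of the saddle point and of the minima on both sides as B3LYP-D3(BJ)/def2-SVP gave them, the barrier in electronic energy with zero-point energy above the minimum at the reactant end of the path in the gas phase is 29.3 kcal/mol at B3LYP-D3(BJ)/def2-SVP, 30.2 kcal/mol at B3LYP/6-31G(d), 27.6 kcal/mol at B3LYP-D3(BJ)/def2-TZVP, 30.8 kcal/mol at PBE0-D3(BJ)/def2-TZVP and 31.9 kcal/mol at ωB97M-V/def2-TZVP. The blind forecast of 28.0 kcal/mol for the barrier in electronic energy with zero-point energy above the minimum at the reactant end of the path at ωB97M-V/def2-TZVP//B3LYP-D3(BJ)/def2-SVP in the gas phase was 3.9 kcal/mol too low.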